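The forecaster looked at `CO[C:5]1=[C:4](O[Si](C)(C)C)[CH2:8][C:9](=O)[O:2][CH2:7]1>>CO[C:5]([C:4](O[Si](C)(C)C)=[CH2:8])=[CH2:7].O=[C:9]=[O:2]` and thought of a ring that would come apart across two bonds at once and give up carbon dioxide.

As drawn, from left to right, this step is a retro-hetero-Diels-Alder loss of carbon dioxide from a 3,6-dihydro-2-pyranone to a diene.

Start with the drawing. The reactant is a six-membered ring with one carbon-carbon double bond and one ester group built into it. The double bond joins C5 and C4. C5 carries the methoxy group and C4 carries the silyloxy group. C8 is a methylene joining C4 to the carbonyl carbon C9, and O2 links C9 to the second methylene, C7, which closes the ring back onto C5. Two bonds break, C7-O2 and C8-C9. C4-C8 rises to a double bond and so does C5-C7, while C4-C5 drops to a single bond. O2-C9 rises to a double bond. Four of the ring carbons end up as the diene `C=C(OC)C(=C)O[Si](C)(C)C`, and C9 leaves with both its oxygens as `O=C=O`.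

The forecaster reasoned that the barrier would come from two sigma bonds being weakened together, a strong carbon-oxygen bond and a carbon-carbon bond. The forecaster argued that the two donor groups would bring that barrier down against an unsubstituted ring of this type. The forecaster supposed that the methoxy group on C5 should stabilize positive charge building at C7 as C7-O2 stretched (probably a mistake, since C5 is the middle carbon of that allyl unit and the silyloxy group is the donor placed to do so). The silyloxy group on C4 should stabilize the developing diene. For the geometry, the forecaster expected C7-O2 to stretch further than C8-C9, since, on the same premise about the methoxy group, heterolysis of that carbon-oxygen bond should be aided by the methoxy-substituted alkene. The forecaster reasoned that the departing fragment should be comfortable with some carboxylate character. The forecaster thought that C8-C9 would trail somewhat. The forecaster pictured both bonds partway broken at the saddle point, with the carbon dioxide unit only partly straightened. The forecaster concluded that the transition state would lie centrally on the path.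

Now to the optimised structures, beginning with the carbon-carbon bond. The reactant end has a C8-C9 distance of 1.52 Å at the reactant end of the path, and the saddle point has a C8-C9 distance of 1.66 Å at the transition state.

The forecast of 2.10 Å for C8-C9 is 0.44 Å longer than the calculated value.

The carbon-oxygen bond comes next, with a C7-O2 distance of 1.43 Å at the reactant end of the path in the reactant and a C7-O2 distance of 2.15 Å at the transition state at the saddle point.

The forecast of 2.25 Å for C7-O2 is 0.10 Å longer than the calculated value and counts as a hit.

To compare the bonds on one scale, a word on the terms: charges are IAO charges and bond orders are Wiberg bond orders in the IAO basis, at B3LYP-D3(BJ)/def2-SVP. The two breaking bonds show a bond order of 0.76 for C8-C9 at the transition state and a bond order of 0.30 for C7-O2. Along the carbon chain of the diene, the saddle point has a bond order of 1.13 for C8-C4, a bond order of 1.45 for C5-C7 and a bond order of 1.28 for C4-C5. In the departing carbon dioxide unit it has a bond order of 1.44 for O2-C9.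

C8-C9 stands at 21% of its change in bond order, and C7-O2 stands at 68% of its change in bond order. The two breaking bonds have made 45% of their change in bond order on average.

The blind forecast that the transition state would be central holds: this is a central transition state.

That leaves the energy of the step. Energies are given in electronic energy at ωB97M-V/def2-TZVP//B3LYP-D3(BJ)/def2-SVP in the gas phase, unless something else is named, and a barrier is counted from the minimum at the reactant end of the path. Across the whole step the calculation gives a -6.4 kcal/mol reaction energy in electronic energy between the minima at the two ends of the path at ωB97M-V/def2-TZVP//B3LYP-D3(BJ)/def2-SVP in the gas phase. The climb to the saddle point comes out as a barrier of 36.2 kcal/mol in electronic energy above the minimum at the reactant end of the path at ωB97M-V/def2-TZVP//B3LYP-D3(BJ)/def2-SVP in the gas phase.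

The blind forecast of 31.0 kcal/mol for the barrier in electronic energy above the minimum at the reactant end of the path at ωB97M-V/def2-TZVP//B3LYP-D3(BJ)/def2-SVP in the gas phase lies 5.2 kcal/mol under the calculated value.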